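What has to happen in `COC(=O)O[C:1]([CH2:4][O:5][CH:6]=[CH2:7])=[CH2:2]` for it to become `COC(=O)O[C:1](=[CH2:4])[CH2:2][CH2:7][CH:6]=[O:5]`? One bond, C7-C2, forms, and one bond, O5-C4, breaks. Around them the drawn double bonds change places. C6-O5 rises to a double bond, and C4-C1 rises to a double bond. C7-C6 drops to a single bond, and C1-C2 drops to a single bond. The methyl carbonate group stays on C1 throughout and takes no part in the list of changing bonds.

What shape does the saddle point take? In the calculation the reacting atoms form a ring of six atoms there, in a boat arrangement. That saddle point and the minima on both sides of it were optimised at B3LYP-D3(BJ)/def2-SVP in the gas phase; each of the other levels is a single point on those structures.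

Before any height is quoted, a sceptic asks what kind of number it is and from where it is counted. The convention: what follows is electronic energy at B3LYP-D3(BJ)/def2-SVP in the gas phase wherever nothing else is named, with each barrier counted from the reactant at its lowest located minimum.

The open questions are these. How much does the barrier of this one step depend on the level named beside it? Which way does each change of level push it, and by how much?

The shifts come before the barriers, one level at a time. For the first of the three, set against B3LYP-D3(BJ)/def2-SVP, M06-2X/6-311+G(d,p)//B3LYP-D3(BJ)/def2-SVP raises the barrier, counted from the reactant at its lowest located minimum, by 5.4 kcal/mol, both in electronic energy in the gas phase. With the other basis set under the same name, set against B3LYP-D3(BJ)/def2-SVP, M06-2X/def2-TZVP//B3LYP-D3(BJ)/def2-SVP raises the barrier, counted from the reactant at its lowest located minimum, by 6.2 kcal/mol, both in electronic energy in the gas phase. For the third level, set against B3LYP-D3(BJ)/def2-SVP, ωB97X-D/def2-SVP//B3LYP-D3(BJ)/def2-SVP raises the barrier, counted from the reactant at its lowest located minimum, by 6.9 kcal/mol, both in electronic energy in the gas phase.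

What, then, are the heights themselves? At the geometry's own level the computed climb is a 32.0 kcal/mol barrier in electronic energy above the reactant at its lowest located minimum at B3LYP-D3(BJ)/def2-SVP in the gas phase. The first single point yields a 37.4 kcal/mol barrier in electronic energy above the reactant at its lowest located minimum at M06-2X/6-311+G(d,p)//B3LYP-D3(BJ)/def2-SVP in the gas phase. Next in the same order stands a 38.2 kcal/mol barrier in electronic energy above the reactant at its lowest located minimum at M06-2X/def2-TZVP//B3LYP-D3(BJ)/def2-SVP in the gas phase. The remaining single point returns a 38.9 kcal/mol barrier in electronic energy above the reactant at its lowest located minimum at ωB97X-D/def2-SVP//B3LYP-D3(BJ)/def2-SVP in the gas phase.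

And what does the step release or cost from side to side? The optimisation level has a reaction energy of -18.1 kcal/mol in electronic energy between the separate, relaxed molecules of the two sides at B3LYP-D3(BJ)/def2-SVP in the gas phase. The first single point comes with a reaction energy of -17.6 kcal/mol in electronic energy between the separate, relaxed molecules of the two sides at M06-2X/6-311+G(d,p)//B3LYP-D3(BJ)/def2-SVP in the gas phase. Then there is a reaction energy of -16.2 kcal/mol in electronic energy between the separate, relaxed molecules of the two sides at M06-2X/def2-TZVP//B3LYP-D3(BJ)/def2-SVP in the gas phase. The list closes with a reaction energy of -19.2 kcal/mol in electronic energy between the separate, relaxed molecules of the two sides at ωB97X-D/def2-SVP//B3LYP-D3(BJ)/def2-SVP in the gas phase.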